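The 2-fluorophenyl member: `[CH3:5][OH:7].Fc1ccccc1[N:1]=[CH2:4]>>[CH2:5]=[O:7].Fc1ccccc1[NH:1][CH3:4]`

The (methoxycarbonyl)methyl member: `[CH3:5][OH:7].COC(=O)C[N:1]=[CH2:4]>>[CH2:5]=[O:7].COC(=O)C[NH:1][CH3:4]`

Each of the two reactions drawn here, read from left to right, is an uncatalysed transfer of two hydrogens from an alcohol to an imine.

One thing differs between the two structures: the group on N1, a 2-fluorophenyl group in the 2-fluorophenyl member and a (methoxycarbonyl)methyl group in the (methoxycarbonyl)methyl member. That group is bonded directly to N1, a reacting atom that takes on a new bond. In the 2-fluorophenyl member a benzene ring carbon is attached to N1, and the fluorine stands on the neighbouring ring carbon. In the (methoxycarbonyl)methyl member N1 carries a methylene carbon, and that carbon carries a methyl ester group. Everything else is shared. The alcohol is methanol, with C5 bonded to O7, H7 on O7 and H5 on C5. The imine has a double bond between C4 and N1, with C4 a methylene end. In both reactions two bonds form, H5-C4 and H7-N1, and two break, H5-C5 and O7-H7. C5-O7 rises to a double bond and C4-N1 drops to a single bond. The products are formaldehyde, from C5 and O7, and a secondary amine in which N1 holds the former H7, the methyl carbon C4 and the group that differs, untouched by the reaction.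

One set of geometries, from B3LYP-D3(BJ)/def2-SVP, serves both kinds of energy, and the harmonic frequencies come from there too; a gap is called only where it is larger than 1.0 kcal/mol; the barriers are given at B3LYP-D3(BJ)/def2-SVP, in the gas phase, all of them; the two barriers have the same kind of zero: the separated molecules; 298.15 K and 1 atm, ideal gas, are the conditions of the free energies; from two separated molecules a barrier in free energy also counts the free motion that is lost when the two move as one at the saddle point, which the electronic energy leaves out.

For the 2-fluorophenyl member the barrier in electronic energy is 16.8 kcal/mol, for the (methoxycarbonyl)methyl member it is 15.2 kcal/mol: the (methoxycarbonyl)methyl member has the lower barrier, by 1.6 kcal/mol.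

The barriers in free energy are 27.3 kcal/mol for the 2-fluorophenyl member and 27.1 kcal/mol for the (methoxycarbonyl)methyl member, a gap of 0.2 kcal/mol: too close to call.

The barriers move by +10.5 kcal/mol for the 2-fluorophenyl member and by +11.9 kcal/mol for the (methoxycarbonyl)methyl member between electronic energy and free energy; taken as the (methoxycarbonyl)methyl member's barrier less the 2-fluorophenyl member's, the gap is -1.6 kcal/mol in electronic energy and -0.2 kcal/mol in free energy, a move of 1.4 kcal/mol.

With 192 pairs of 189 reactions of this class counted, the median size of a barrier's move is 10.4 kcal/mol, that of a gap's move 0.4 kcal/mol; 1.0 kcal/mol or less is the move of eight gaps in ten; 103 of the pairs have a gap that is called in electronic energy: in free energy the order is kept in 88 of these, turned round in none and too close to call in 15; the class's count takes in this pair too.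

With a further pair of the class in view, the gap in electronic energy stands for the gap in free energy, give or take 1.0 kcal/mol in eight cases of ten; against a gap's 0.4 kcal/mol, a barrier's own median move is 10.4 kcal/mol: twice as much or more; these numbers are on the change of the kind of energy alone, not on how true the harmonic treatment is.

Here the gap moves by 1.4 kcal/mol, which is beyond the allowance of 1.0 kcal/mol; the (methoxycarbonyl)methyl member has the lower barrier in electronic energy; in free energy the two are too close to call.

How often such an estimate holds was counted on some computed cases of the class; for further cases it may hold less often.

On the same geometries the more reliable ωB97M-V/def2-TZVP gives electronic barriers of 28.1 kcal/mol for the 2-fluorophenyl member and 27.5 kcal/mol for the (methoxycarbonyl)methyl member. By those values the two barriers are too close to rank.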